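`CO[C@@:3]1(C)[CH2:2][CH:9]=[N:1]1>>CO/[C:3](C)=[N:1]\[CH:9]=[CH2:2]`

`C[C@:3]1(c2ccccc2)[CH2:2][CH:9]=[N:1]1>>C/[C:3](c1ccccc1)=[N:1]/[CH:9]=[CH2:2]`

The two reactions shown share their class: either one, taken from left to right as drawn, is a four-electron ring opening of a 1-azetine.

One group separates the two reactions: the methoxy member carries a methoxy group on C3 where the phenyl member carries a phenyl group. The methoxy group is attached to C3 through its oxygen atom, the phenyl group through a ring carbon. On the left-hand side of each reaction stands a four-membered ring of N1, C3, C2 and C9, with a double bond between C9 and N1 and a methyl group on C3 beside the group that varies. On the right-hand side stands an open chain, running from the methylene end C2 through C9 and N1 to C3. The C2-C3 bond breaks, and the ring is gone. No pair of atoms unbonded on the left-hand side is bonded on the right-hand side. C2-C9 rises to a double bond, N1-C3 rises to a double bond, and C9-N1 drops to a single bond. In both members the changed group sits directly on C3, an atom whose bonds change and one end of the broken bond. On the left-hand side C3 is a ring atom bonded to N1 and C2; on the right-hand side it is joined to N1 by a double bond and has no bond to C2.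

The structures of reactants and products were optimised once, at B3LYP-D3(BJ)/def2-SVP, and both levels use them; lower means more negative or less positive, and a lower member is named only where the two differ by more than 1.0 kcal/mol; right-hand side less left-hand side, taken between the reactant and the product, each at its lowest located minimum: that is either member's reaction energy; gas phase and electronic energy are common to the four reaction energies.

At B3LYP-D3(BJ)/def2-SVP, -16.1 kcal/mol is computed as the reaction energy of the methoxy member, -9.9 kcal/mol as that of the phenyl member; the two differ by 6.2 kcal/mol, with the methoxy member the lower.

Taken at ωB97M-V/def2-TZVP, the reaction energy is -10.1 kcal/mol in the methoxy member's case and -4.6 kcal/mol in the phenyl member's; the difference comes to 5.5 kcal/mol, and the lower value belongs to the methoxy member.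

On paper, the phenyl member's reaction forwards and the methoxy member's backwards add up to an exchange, whose energy is the phenyl member's reaction energy less the methoxy member's.

The shifts from B3LYP-D3(BJ)/def2-SVP to ωB97M-V/def2-TZVP are +6.0 kcal/mol (the methoxy member) and +5.3 kcal/mol (the phenyl member); the difference was +6.2 kcal/mol and becomes +5.5 kcal/mol: a change of 0.7 kcal/mol.

For this class the count runs over 399 pairs, which draw on 336 reactions: 0.8 kcal/mol is the median size of a difference's change, 5.2 kcal/mol that of a reaction energy's shift; in eight pairs out of ten the change is 1.6 kcal/mol or less; 308 pairs can be ranked at B3LYP-D3(BJ)/def2-SVP, and at ωB97M-V/def2-TZVP the ranking is unchanged in 261, reversed in none and lost, as too close, in 47; the pairs counted for the class include this pair.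

Looking ahead to the next pair of this class, the difference at ωB97M-V/def2-TZVP can be put equal to the one at B3LYP-D3(BJ)/def2-SVP, a rule that is off by 1.6 kcal/mol or less eight times out of ten; of the 308 ranked pairs the ranking survives in 261; a difference changes by 0.8 kcal/mol in the median, a reaction energy on its own shifts by 5.2 kcal/mol: at least twice as much; the accuracy of either level is not what these counts test.

Held against that rule, this pair's difference changes by 0.7 kcal/mol, within the rule's 1.6 kcal/mol; the ranking is the same both times: the methoxy member lies lower at B3LYP-D3(BJ)/def2-SVP and at ωB97M-V/def2-TZVP.

How often such an estimate holds was counted on some computed cases of the class; for further cases it may hold less often.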